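`O=[c:3]1[o:1][c:8](-c2ccc(-c3ccc(Br)cc3)s2)[n:6][s:5]1`

The bonds to settle are C8-O1 and S5-C3, both in the ring on the left of `O=[c:3]1[o:1][c:8](-c2ccc(-c3ccc(Br)cc3)s2)[n:6][s:5]1>>O=[C:3]=[O:1].Brc1ccc(-c2ccc([C:8]#[N+:6][S-:5])s2)cc1`. As drawn, from left to right, this step is a loss of carbon dioxide from a 1,3,4-oxathiazol-2-one to a nitrile sulfide. Both of those bonds break, and no new link between atoms forms anywhere in this step. The starting material is a five-membered ring made of C3, O1, C8, N6 and S5. C3 is the carbonyl carbon: it carries a double-bonded oxygen outside the ring and sits between O1 and S5. C8 sits between O1 and N6, and N6 is joined to S5, which closes the ring. The one substituent on the ring stands on C8, a thiophene joined through the carbon next to its sulfur. The other carbon next to that sulfur carries a benzene ring, and that benzene ring has a bromine para to the thiophene. C3 has no substituent beyond its carbonyl oxygen, and N6 and S5 carry nothing outside the ring. Losing C8-O1 and S5-C3 cuts the ring into two pieces: one of three atoms, C3 with its two oxygens, and one holding C8, N6 and S5 with the whole aryl tail. C3-O1 rises to a double bond, which gives carbon dioxide, with two double bonds at C3. C8-N6 rises to a triple bond. C8 now bears that triple bond and the thiophene; N6 carries a formal positive charge, and S5, bonded to nitrogen alone, a formal negative charge. Counted from the reactant at its lowest located minimum: electronic energies, gas phase, geometries from B3LYP-D3(BJ)/def2-SVP throughout. +1.2 kcal/mol: by so much this step's barrier moves from M06-2X/def2-TZVP, 41.0 kcal/mol, to ωB97M-V/def2-TZVP, 42.2 kcal/mol. The 170 steps of its class computed alike show +1.1 kcal/mol in the median for that change, eight of ten between +0.7 kcal/mol and +1.2 kcal/mol: this step lies at the upper edge of that span. In eight of ten or more of these steps the class's median, added to the barrier at M06-2X/def2-TZVP, gave the barrier at ωB97M-V/def2-TZVP to within 0.4 kcal/mol: on a next step of the class computed alike allow for that much. This step's own sum, 42.1 kcal/mol, misses its barrier at ωB97M-V/def2-TZVP by 0.1 kcal/mol: within the allowance; taken as it is, the barrier at M06-2X/def2-TZVP misses that at ωB97M-V/def2-TZVP by 1.2 kcal/mol; this step is itself among the 170 steps counted.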